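`CS(=O)(=O)[C:6]([CH:9]=[CH2:5])=[CH2:3].O=C[C:1](Br)=[CH2:8]`

Two bonds have to be made, C5-C1 and C3-C8, and no bond breaks outright. The diene is `CS(=O)(=O)[C:6]([CH:9]=[CH2:5])=[CH2:3]`, a chain of four carbons running C3, C6, C9, C5. C3 and C5 are its two methylene ends, double-bonded to C6 and C9 respectively, and a single bond joins C6 to C9. C6 carries the methylsulfonyl group, attached through sulfur, and C9 carries one hydrogen. The other partner is `O=C[C:1](Br)=[CH2:8]`, in which the methylene carbon C8 is double-bonded to C1. C1 carries a bromine atom and the aldehyde group, and C8 carries two hydrogens. The bromine and the aldehyde therefore sit directly on a reacting atom, and the methylsulfonyl group sits on C6, the neighbour of the reacting atom C3.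

The new bonds join the diene's two ends to the two alkene carbons: C5 goes to the carbon with the bromine and the aldehyde, and C3 goes to the methylene carbon. In the same step, C9-C6 rises to a double bond, while C5-C9, C6-C3 and C1-C8 each drop to a single bond. At the transition state the reacting atoms form a ring of six atoms, on an exo path with the diene s-cis.

The product is `CS(=O)(=O)[C:6]1=[CH:9][CH2:5][C@@:1](Br)(C=O)[CH2:8][CH2:3]1`, a cyclohexene. Its ring runs C6, C9, C5, C1, C8, C3 and back to C6, with the one ring double bond between C6 and C9. The methylsulfonyl group stays on C6 and so ends up on an alkene carbon of the ring. The bromine and the aldehyde stay on C1, which has no hydrogen and stands between the ring methylenes C5 and C8.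

As drawn, this reaction is a Diels-Alder reaction; a card of that class is counted over 38 such reactions that we have computed ourselves, each with a path that joins its two ends; all of them are computed here along the path that puts the dienophile's carbonyl, cyano or nitro group exo (away from the diene's inner carbons) and places the carbon that bears it 1,4 to the diene's substituted carbon on the new ring, and pair a 2-substituted open-chain diene with a 1,1-disubstituted alkene. At ωB97M-V/def2-TZVP//B3LYP-D3(BJ)/def2-SVP in the gas phase, all energies are electronic; a barrier counts from the separated molecules. On the card the middle eight tenths of the barriers run from 14.9 kcal/mol to 18.5 kcal/mol, around a median of 16.8 kcal/mol. As an estimate for a member left out, the median of the others has a mean absolute error of 1.4 kcal/mol; for 82% of the members it lies within two kcal/mol. The card's estimate for this reaction, made without it, comes to 17.0 kcal/mol. Computed for this reaction itself, the barrier is 15.2 kcal/mol. Against the card's middle eight tenths this barrier lies inside the span. The estimate came out 1.8 kcal/mol too high, a miss about as large as the card's mean error of 1.4 kcal/mol. At the saddle point, for C5-C1 the card's middle eight tenths run from 2.51 Å to 2.79 Å, the card's estimate is 2.61 Å, the calculated length 2.70 Å; for C3-C8 the card's middle eight tenths run from 1.99 Å to 2.09 Å, the card's estimate is 2.04 Å, the calculated length 2.00 Å. Judged by how far the bond changes have come, the transition state is early.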